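At the reactant end of the path stand two separate molecules, and the step joins them as drawn here: `CCC[C:1]#[N+:2][S-:3].CO[CH:5]=[CH2:4]>>CCC[C:1]1=[N:2][S:3][C@@H:5](OC)[CH2:4]1`. The step drawn here, read from left to right, is a 1,3-dipolar cycloaddition of a nitrile sulfide to an alkene.

The labels make the reading direct. In `CCC[C:1]#[N+:2][S-:3]` a propyl chain stands on C1, C1 is drawn with a triple bond to N2, and N2 in turn carries S3; the formal charges are plus on N2 and minus on S3. In `CO[CH:5]=[CH2:4]` the methoxy group stands on C5, C5 is drawn with a double bond to C4, and C4 is a methylene end. Two bonds must form, C1-C4 and S3-C5. C1 thereby gains C4 as a new neighbour, and S3 gains C5. On the product side of the drawing, C1-N2 is a double bond and C4-C5 is a single bond, while the propyl chain stays on C1 and the methoxy group stays on C5. The drawn product, `CCCC1=NS[C@@H](OC)C1`, holds a five-membered ring.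

The drawing fixes these changes of connection. It leaves open where the transition state stands on the path, how high it lies above the complex of the two partners, and how far apart the reacting atoms are at that point. What follows is electronic energy at B3LYP-D3(BJ)/def2-SVP in the gas phase wherever nothing else is named, with each barrier counted from the complex of the two partners. By bond order is meant the Wiberg bond order in the IAO basis.

Where does the transition state lie? The transition state lies at 27% of the stretch of the path in which the bonds change. Judged by how far the bond changes have come, the transition state is early.

How high does it stand? The calculation gives a barrier in electronic energy above the complex of the two partners at B3LYP-D3(BJ)/def2-SVP in the gas phase that comes to 11.1 kcal/mol. Beside that figure stands a barrier in electronic energy above the complex of the two partners at ωB97M-V/def2-TZVP//B3LYP-D3(BJ)/def2-SVP in the gas phase that comes to 15.1 kcal/mol.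

How far apart are C1 and C4, and S3 and C5, at the saddle point? 27% into the stretch of the path in which the bonds change, the electronic energy at B3LYP-D3(BJ)/def2-SVP in the gas phase stands at 11.1 kcal/mol above the complex of the two partners; C1-C4 is 2.19 Å long (bond order 0.30), S3-C5 is 3.03 Å long (0.18). The path runs in one stage.

Then the same two pairs of atoms, C1 with C4 and S3 with C5, come up once more toward the close of the stretch. 98% into the stretch of the path in which the bonds change, the electronic energy at B3LYP-D3(BJ)/def2-SVP in the gas phase stands at 28.1 kcal/mol below the complex of the two partners; C1-C4 is 1.52 Å long (bond order 0.98), S3-C5 is 2.09 Å long (0.82). At 98% of that stretch the path is not yet at its end: the energy there lies 5.9 kcal/mol above the minimum at the product end of the path. The step as a whole has a reaction energy of -34.0 kcal/mol in electronic energy between the minima at the two ends of the path at B3LYP-D3(BJ)/def2-SVP in the gas phase. This step's reaction energy is better taken from ωB97M-V/def2-TZVP, which on the same geometries gives -42.4 kcal/mol.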